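`C1COC([c:1]2[n:8][n:4][cH:9][n:7][n:2]2)O1.C[C:10]#[CH:3]`

C9-C3 and C1-C10 are the two bonds that have to be made in `C1COC([c:1]2[n:8][n:4][cH:9][n:7][n:2]2)O1.C[C:10]#[CH:3]>>C[C:10]1=[CH:3][C@@H:9]2[N:4]=[N:8][C@@:1]1(C1OCCO1)[N:2]=[N:7]2`.

As drawn, from left to right, this step is a Diels-Alder reaction of an azine with an alkyne.

What are the two partners? One is a six-membered ring of two carbons and four nitrogens, running C1, N8, N4, C9, N7, N2. C1 bears a five-membered dioxolane ring, attached through the carbon between its two oxygens, and C9 bears a hydrogen. The other is propyne: C3 is the terminal carbon with its hydrogen, and C10 bears the methyl group.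

What has to be broken? No bond has to be broken outright. In the six-membered ring, C9-N7, C9-N4, N2-C1 and N8-C1 drop to single bonds, while N7-N2 and N4-N8 rise to double bonds. The triple bond C3-C10 becomes a double bond.

What is new in the product? C1 and C9 are now the bridgeheads of a bicyclic skeleton, linked by three two-atom bridges. C1 now bears the dioxolane ring, N8, N2 and C10; C9 bears its hydrogen, N4, N7 and C3.

Both barriers are electronic energies in the gas phase, counted from the separated molecules, on geometries from B3LYP-D3(BJ)/def2-SVP.

+0.1 kcal/mol: by so much this step's barrier moves from M06-2X/def2-TZVP, 17.6 kcal/mol, to ωB97M-V/def2-TZVP, 17.7 kcal/mol.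

Computed alike, 182 steps of its class show a median move of -0.2 kcal/mol; between -0.7 kcal/mol and +0.2 kcal/mol fall eight of ten moves: this step lies inside that span.

A small median move, -0.2 kcal/mol: the allowance is what to mind; for a next step computed alike expect the barrier at ωB97M-V/def2-TZVP within 0.5 kcal/mol of its barrier at M06-2X/def2-TZVP plus the class's median: the sum lay that near in eight of ten or more of the steps counted.

Before anything is added, this step's two barriers stand 0.1 kcal/mol apart; once the median is added the distance is 0.3 kcal/mol (the sum: 17.4 kcal/mol): within the allowance; on this step the median added makes the miss larger, not smaller.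

This step is itself among the 182 steps counted.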